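`CC(=O)c1ccccc1-[c:8]1[n:2][n:6][n:5](C)[n:7]1`

Question: what becomes of the bonds C8-N2 and N5-N6, and of the atoms they join, in the step `CC(=O)c1ccccc1-[c:8]1[n:2][n:6][n:5](C)[n:7]1>>CC(=O)c1ccccc1[C:8]#[N+:7][N-:5]C.[N:2]#[N:6]`?

As drawn, from left to right, this step is a loss of dinitrogen from a 2-substituted tetrazole to a nitrile imine.

The reactant, `CC(=O)c1ccccc1-[c:8]1[n:2][n:6][n:5](C)[n:7]1`, is a neutral tetrazole: a five-membered ring of one carbon and four nitrogen atoms, with a methyl group on one ring nitrogen and a benzene ring on the ring carbon. That benzene ring holds an acetyl group on the carbon neighbouring its point of attachment. By label, the tetrazole ring runs C8, N2, N6, N5, N7 and back to C8; the benzene ring stands on C8, and the methyl group on N5.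

The product side has two molecules. One is the nitrile imine `C[N-:5][N+:7]#[C:8]c1ccccc1C(C)=O`, an open chain of C8, N7 and N5. The other is dinitrogen, `[N:2]#[N:6]`, made up of N2 and N6.

C8-N2 breaks and N5-N6 breaks, and the ring opens at these two places. The product side has no bond between atoms that are apart in the reactant. C8-N7 is drawn as a triple bond in the nitrile imine, and N2-N6 as a triple bond in dinitrogen. In the nitrile imine, C8 is bonded to N7 and to the benzene ring, and N7 is bonded to C8 and N5. N5 is bonded to N7 and to the methyl carbon. N7 carries a formal positive charge and N5 a formal negative charge, while the atoms of the reactant carry no formal charge.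

Reaction energies are differences between the separate, relaxed molecules of the two sides; the geometries come from B3LYP-D3(BJ)/def2-SVP and stay the same at both levels; the energies are electronic, in the gas phase.

The reaction energy of this step is 19.1 kcal/mol at M06-2X/def2-TZVP, 24.5 kcal/mol at ωB97M-V/def2-TZVP: the reaction energy shifts by +5.4 kcal/mol.

Among the 274 steps counted for this class, the shift has its median at +3.6 kcal/mol; +3.0 kcal/mol to +5.4 kcal/mol holds eight of ten; among those counted, this step lies at the upper end of that span.

With a further step of this class in hand, add 3.6 kcal/mol to the value at M06-2X/def2-TZVP, and the result estimates its reaction energy at ωB97M-V/def2-TZVP, with a margin of 1.8 kcal/mol, that span's farthest reach from its median; that margin is on the change of level alone.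

Worked on this step, 19.1 kcal/mol plus 3.6 kcal/mol makes 22.7 kcal/mol, where ωB97M-V/def2-TZVP gives 24.5 kcal/mol; the difference, 1.8 kcal/mol, is inside the margin.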